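This account begins at the reactant end of the path, before any bond has started to change. The step as drawn is `CC(C)[C:4]1=[C:1](c2ccccc2)[O:3][C:2](=[O:10])[C:5]1=[O:8]>>CC(C)[C:4]([C:1](c1ccccc1)=[O:3])=[C:5]=[O:8].[C-:2]#[O+:10]`. As drawn, from left to right, this step is a loss of carbon monoxide from a furan-2,3-dione to an alpha-oxoketene.

At this end there is one molecule, `CC(C)[C:4]1=[C:1](c2ccccc2)[O:3][C:2](=[O:10])[C:5]1=[O:8]`. Its central ring has five atoms, running C1, O3, C2, C5, C4 and back to C1. O3 is the one ring atom that is not carbon, and it carries no substituent. C2 has three neighbours: O3 and C5 in the ring, and O10 outside it, held by a double bond. C5 also has three neighbours: C2 and C4 in the ring, and O8 outside it, likewise held by a double bond. The remaining two ring atoms, C4 and C1, are joined by a carbon-carbon double bond. C4 bears an isopropyl group and stands next to C5. C1 bears a phenyl group and stands next to O3. C2 and C5 carry oxygen alone outside the ring, with no carbon group on either.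

Two bonds break in this step, O3-C2 and C2-C5. These are the two ring bonds at C2. With both of them gone, C2 keeps O10 alone as its partner, and this pair leaves as `[C-:2]#[O+:10]`. C2-O10 rises to a triple bond, drawn with a formal negative charge on C2 and a formal positive charge on O10. One molecule has then become two, and every pair of atoms bonded in the products is already bonded in the reactant.

The other four ring atoms and the two groups make up `CC(C)[C:4](=[C:5]=[O:8])[C:1](=[O:3])c1ccccc1`, an open chain that runs O3, C1, C4, C5, O8. Within that chain, O3-C1 rises to a double bond, and O3 becomes the oxygen of a ketone at C1. C4-C1 drops to a single bond. C5-C4 rises to a double bond, and C4, C5 and O8 form the ketene unit. C5-O8 is drawn as a double bond on each side of the arrow. The phenyl group stays on C1 and the isopropyl group stays on C4 from one end of the step to the other.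

Counted from the minimum at the reactant end of the path, the energies are electronic, at B3LYP-D3(BJ)/def2-SVP in the gas phase; how far a bond has come is measured by the share made of its change in Wiberg bond order from end to end of the path. The step has a barrier of 34.5 kcal/mol and a reaction energy of +24.5 kcal/mol. The saddle point has O3-C2 at 2.10 Å (bond order 0.23) and C2-C5 at 2.12 Å (bond order 0.33). The 158 steps of its class, computed alike, have a median of 69% for how far the two breaking bonds have come at the saddle point, and eight of ten lie between 65% and 74%; here it is 71% on the mean: this step lies inside that span. Halved at the median of their reaction energies, +18.8 kcal/mol, these steps show a median of 67% at the saddle points of the less uphill half and of 72% in the other half: in this class the bonds have come less far at the saddle points of the less uphill steps; this step is of the more uphill half. Beside two other classes computed alike, from the most downhill on, each with its median reaction energy and the median of how far the bonds have come at its saddle points: a 1,3-dipolar cycloaddition of an azomethine imine to an alkene, 120 steps: -37.5 kcal/mol, 31%; a retro-Diels-Alder loss of an alkene from a bicyclooctadiene to an arene, 43 steps: -10.3 kcal/mol, 50%; this step's class, 158 steps: +18.8 kcal/mol, 69%. In 78 of every 100 steps of this step's class the bond that stands in O3-C2's place is further along at the saddle point than the one in C2-C5's, in 0 the other way round; in 22 the two are level or no call can be made; in this step O3-C2 is the further along. Eight of ten or more of the steps of this step's class keep within 5 points of its median; allow for as much on a next step of the class; less far the less uphill that next step is. With the geometries unchanged, a better level, ωB97M-V/def2-TZVP, gives this step a reaction energy of +16.8 kcal/mol. At ωB97M-V/def2-TZVP the median reaction energy for this step's class would be about +12 kcal/mol in place of +18.8 kcal/mol.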